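Which bonds have to be made and broken, and between which labelled atoms, in `CC(=O)N(C)c1cccc[c:6]1-[c:2]1[n:5][o:8][c:1](=O)[o:3]1>>CC(=O)N(C)c1cccc[c:6]1[N:5]=[C:2]=[O:3].O=[C:1]=[O:8]`? As drawn, from left to right, this step is a loss of carbon dioxide from a dioxazolone to an isocyanate (the Lossen type). One bond has to be made, C6-N5, and three have to break: C6-C2, N5-O8 and C1-O3. What do those labels stand for in the reactant? C6 is a carbon of a benzene ring. It carries no hydrogen, and its substituent is the dioxazolone ring, attached through C2. That ring has five members, and you can walk around it from C2 to N5, on to O8, to C1, to O3 and back to C2. C2 bears the benzene carbon C6, a double bond to N5 and a single bond to O3. C1 is a carbonyl carbon: it bears an oxygen outside the ring by a double bond, and it is singly bonded to O8 and O3. What sits beside C6? The neighbouring carbon of the benzene ring carries an amide nitrogen, and that nitrogen bears a methyl group and an acetyl group. None of these atoms has a label, and none of their bonds is among those that change. What is new on the right? N5 now bears the benzene carbon C6, and C2-O3 rises to a double bond. C2 now stands between N5 and O3 as the carbon of the isocyanate group, with two double bonds and no substituent of its own. O8-C1 also rises to a double bond, and C1 now bears just two oxygens, O8 and the old carbonyl oxygen, in carbon dioxide. Both barriers count from the reactant at its lowest located minimum, at B3LYP-D3(BJ)/def2-SVP in the gas phase, with geometries and harmonic frequencies of that level; in this class one molecule passes through the saddle point. Vibrations keep half a quantum each even at absolute zero: the zero-point energy; its change on the way to the saddle point goes into the barrier. 40.1 kcal/mol in electronic energy, 37.3 kcal/mol with zero-point energy: a correction of -2.8 kcal/mol. In the 233 reactions counted for this class the median correction is -3.2 kcal/mol, four in five from -3.3 kcal/mol to -3.0 kcal/mol. Taking 3.2 kcal/mol off the electronic barrier of each of these reactions gave the one with zero-point energy to within 0.2 kcal/mol in at least four cases in five: the margin to keep. What the median correction gives here, 36.9 kcal/mol, misses the computed 37.3 kcal/mol by 0.4 kcal/mol: outside the margin.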